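`c1ccc(-[c:2]2[cH:4][cH:3]o[cH:9]2)cc1.FC[CH:6]=[O:8]`

What does one group on C2 do to the barrier of this step? We draw the phenyl member on the board: `c1ccc(-[c:2]2[cH:4][cH:3]o[cH:9]2)cc1.FC[CH:6]=[O:8]>>FC[C@@H:6]1[C@@H:3]2O[C@@H:9]([C:2](c3ccccc3)=[CH:4]2)[O:8]1`. The methoxy member starts from `COc1ccoc1` in place of `c1ccc(-c2ccoc2)cc1`, and both members take up the partner `[O:8]=[CH:6]CF`. Let us read the labelled ring: `c1ccc(-[c:2]2[cH:4][cH:3]o[cH:9]2)cc1`. C2 carries the group and has C4 and C9 as its neighbours in the ring. Two bonds form, C3-C6 and C9-O8, and C2 is on neither of them. It stands next to C9, the carbon that takes up O8, while C4 lies between it and C3. In the product, C2 and C4 share a double bond, C6-O8 has dropped from a double to a single bond, and the ring oxygen bridges C3 and C9. At the transition state the reacting atoms form a ring of six atoms, exo in both members.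

We have questions to put. How high is the barrier in each member? Does the group make itself felt at C9-O8, beside it, or at C3-C6, beyond C4? What charge does C9 carry while the bonds are forming? Where does the step end?

Here the level is ωB97M-V/def2-TZVP//B3LYP-D3(BJ)/def2-SVP in the gas phase, energies are told in electronic energy and a barrier is measured from the separated molecules, save where something else is named. In the calculation, going from the methoxy member to the phenyl member lowers the barrier in electronic energy above the separated molecules at ωB97M-V/def2-TZVP//B3LYP-D3(BJ)/def2-SVP in the gas phase by 1.3 kcal/mol, from 20.9 kcal/mol to 19.6 kcal/mol.

Now we stand at each transition state in turn. By bond order is meant the Wiberg bond order in the IAO basis, by charge the IAO charge, at B3LYP-D3(BJ)/def2-SVP. For the position along the path, the transition state is central in both members. We begin with C9-O8, the bond beside the group. Set against C3-C6 in the methoxy member, how has it come along? At the transition state of the methoxy member, C9-O8 is less advanced than C3-C6. Now both members side by side, bond by bond and atom by atom: the two members are about the same in the share of its change in bond order that C3-C6 has made, the share of its change in bond order that C9-O8 has made, the charge on C3, the charge on C6 and the charge on O8, all at the transition state. At the end of the step, the reaction energy in electronic energy between the separate, relaxed molecules of the two sides at ωB97M-V/def2-TZVP//B3LYP-D3(BJ)/def2-SVP in the gas phase for the phenyl member, -3.9 kcal/mol, is higher than that for the methoxy member, -7.5 kcal/mol. One atom on our list remains, C9, the carbon beside the group. On that atom, the calculation has it that the charge on C9 at the transition state of the phenyl member, 0.17 e, is more positive than that at the transition state of the methoxy member, 0.12 e. Does the charge on C9 go along with the barrier here?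

In this pair the lower barrier in electronic energy above the separated molecules at ωB97M-V/def2-TZVP//B3LYP-D3(BJ)/def2-SVP in the gas phase goes with the more positive charge on C9 at the transition state.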